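What is the barrier of the step `CC[S@@:2]([CH2:3][CH3:5])=[N:4]S(=O)(=O)C(F)F>>[CH2:5]=[CH2:3].CC[S:2][NH:4]S(=O)(=O)C(F)F`, and how does the number depend on the level of theory and the medium?

S2 carries two ethyl groups and a double bond to N4, and N4 bears the difluoromethylsulfonyl group. C3 is the methylene carbon of one ethyl group, bonded to S2. C5 is the methyl carbon next to it, and it bears H5. The other ethyl group stays on sulfur in the product. Comparing the two sides, H5-N4 forms, H5-C5 breaks, C3-S2 breaks, S2-N4 drops to a single bond and C5-C3 rises to a double bond.

The step drawn here, read from left to right, is a syn elimination of a sulfilimine over five centres, the nitrogen taking the beta hydrogen, giving an alkene and a sulfenamide.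

The forecaster reasoned that the difluoromethylsulfonyl group would make N4 a poor base, and it expected no help from an unactivated ethyl group in breaking C3-S2. The forecaster thought the barrier would therefore stand above that of a sulfoxide elimination. For the overall energy, the forecaster reasoned that a carbon-sulfur bond and a carbon-hydrogen bond would be traded for a carbon-carbon pi bond and a strong nitrogen-hydrogen bond. It expected the sulfenamide with its electron-poor nitrogen to be a comfortable product, so the reaction should release energy.

For the number itself, what follows is electronic energy at ωB97M-V/def2-TZVP on geometries from B3LYP-D3(BJ)/def2-SVP in the gas phase, with each barrier counted from the reactant at its lowest located minimum, wherever nothing else is named. The calculation finds a 35.8 kcal/mol barrier above the reactant at its lowest located minimum, in electronic energy at ωB97M-V/def2-TZVP//B3LYP-D3(BJ)/def2-SVP in the gas phase for the saddle point. The blind forecast of 29.0 kcal/mol for the barrier in electronic energy above the reactant at its lowest located minimum at ωB97M-V/def2-TZVP//B3LYP-D3(BJ)/def2-SVP in the gas phase proved 6.8 kcal/mol too low.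

The same structures can be taken through other levels. Level after level on the same structures (the saddle point and the minima on both sides, from B3LYP-D3(BJ)/def2-SVP), the barrier in electronic energy above the reactant at its lowest located minimum in the gas phase reads 23.8 kcal/mol at B3LYP-D3(BJ)/def2-SVP, 27.4 kcal/mol at B3LYP-D3(BJ)/6-31G(d), 31.7 kcal/mol at M06-2X/6-31G(d), 32.2 kcal/mol at PBE0-D3(BJ)/def2-TZVP and 35.8 kcal/mol at ωB97M-V/def2-TZVP. One shift concerns the basis set alone: with B3LYP-D3(BJ)/def2-SVP as the reference, B3LYP-D3(BJ)/6-31G(d)//B3LYP-D3(BJ)/def2-SVP gives a barrier, counted from the reactant at its lowest located minimum, that is 3.6 kcal/mol higher, in electronic energy in the gas phase. Changing functional and basis set, with B3LYP-D3(BJ)/def2-SVP as the reference, M06-2X/6-31G(d)//B3LYP-D3(BJ)/def2-SVP gives a barrier, counted from the reactant at its lowest located minimum, that is 7.9 kcal/mol higher, in electronic energy in the gas phase. Likewise, with B3LYP-D3(BJ)/def2-SVP as the reference, PBE0-D3(BJ)/def2-TZVP//B3LYP-D3(BJ)/def2-SVP gives a barrier, counted from the reactant at its lowest located minimum, that is 8.4 kcal/mol higher, in electronic energy in the gas phase.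

Last comes the medium, with two solvents and two continuum models for each. The barrier, counted from the reactant at its lowest located minimum, rises by 4.0 kcal/mol on the way from the gas phase into a conductor-like polarizable continuum model of acetonitrile, at B3LYP-D3(BJ)/def2-SVP, in electronic energy, and the barrier, counted from the reactant at its lowest located minimum, rises by 3.9 kcal/mol on the way from the gas phase into the SMD (solvation model based on density) continuum model of acetonitrile, at B3LYP-D3(BJ)/def2-SVP, in electronic energy. In the second solvent, the barrier, counted from the reactant at its lowest located minimum, rises by 2.2 kcal/mol on the way from the gas phase into a conductor-like polarizable continuum model of toluene, at B3LYP-D3(BJ)/def2-SVP, in electronic energy, and the barrier, counted from the reactant at its lowest located minimum, rises by 1.7 kcal/mol on the way from the gas phase into the SMD (solvation model based on density) continuum model of toluene, at B3LYP-D3(BJ)/def2-SVP, in electronic energy.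

What remains is where the step leads. The path ends at a reaction energy of 5.2 kcal/mol between the minima at the two ends of the path, in electronic energy at ωB97M-V/def2-TZVP//B3LYP-D3(BJ)/def2-SVP in the gas phase. The geometry's level gives a reaction energy of -3.4 kcal/mol between the minima at the two ends of the path, in electronic energy at B3LYP-D3(BJ)/def2-SVP in the gas phase. Full separation brings a reaction energy of 10.1 kcal/mol between the separate, relaxed molecules of the two sides, in electronic energy at ωB97M-V/def2-TZVP//B3LYP-D3(BJ)/def2-SVP in the gas phase. The blind forecast of -10.0 kcal/mol for the reaction energy in electronic energy between the separate, relaxed molecules of the two sides at ωB97M-V/def2-TZVP//B3LYP-D3(BJ)/def2-SVP in the gas phase proved 20.1 kcal/mol too low.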